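Start where nothing has yet changed, and ask only what the drawings allow. One partner is `FC(F)(F)[C:6]#[N+:7][O-:2]`: a trifluoromethyl group on C6, C6 drawn with a triple bond to N7, and N7 carrying a formal positive charge beside the formal negative charge on O2. The other is `CS[CH:8]=[CH2:4]`: a methylthio group on C8, and C8 drawn with a double bond to the methylene carbon C4. The product is `CS[C@H:8]1[C:6](C(F)(F)F)=[N:7][O:2][CH2:4]1`, a ring of five atoms as drawn, in which C8 still bears the sulfur group and C6 still bears the trifluoromethyl group.

What has to happen to get there? C6-C8 forms and O2-C4 forms. C6-N7 drops to a double bond, and C8-C4 drops to a single bond. At the saddle point the reacting atoms form a ring of five atoms.

That much is bookkeeping. What has to be known beyond it? How long are the two new contacts at a point on the way up, and what does the energy stand at there? Where on the path does the transition state lie? How high is the barrier? And what do the two new bonds look like once the top has been passed?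

Two conventions come before any number. On energies, energies are given in electronic energy at B3LYP-D3(BJ)/def2-SVP in the gas phase, unless something else is named, and a barrier is counted from the complex of the two partners. On bonding, by bond order is meant the Wiberg bond order in the IAO basis, by charge the IAO charge.

Now the way up, with an eye on the two gaps that have to close, one between the carbons C6 and C8, the other between O2 and C4. In the calculation, at 26% of the stretch of the path in which the bonds change the electronic energy at B3LYP-D3(BJ)/def2-SVP in the gas phase is 15.9 kcal/mol above the complex of the two partners, with C6-C8 at 2.26 Å (bond order 0.23), O2-C4 at 2.43 Å (0.17).

Is that point the top? As to the position of the saddle point, the transition state lies at 32% of the stretch of the path in which the bonds change. A sceptic then asks how this position is to be judged, and the answer is that judged by how far the bond changes have come, the transition state is early.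

How high is the top itself? The computed path has a barrier in electronic energy above the complex of the two partners at B3LYP-D3(BJ)/def2-SVP in the gas phase that comes to 16.4 kcal/mol. One model alone is a thin basis for a height, and a second one, applied to the same geometries, returns a barrier in electronic energy above the complex of the two partners at ωB97M-V/def2-TZVP//B3LYP-D3(BJ)/def2-SVP in the gas phase that comes to 19.2 kcal/mol.

Does the path carry any further feature between the two ends? According to the bond orders, along the path the bonds change in one stage.

What remains is the far side of the saddle point. The things to look at are again the two lengths, their bond orders and the energy. Beyond the top, at 51% of the stretch of the path in which the bonds change the electronic energy at B3LYP-D3(BJ)/def2-SVP in the gas phase is 11.3 kcal/mol above the complex of the two partners, with C6-C8 at 1.95 Å (bond order 0.59), O2-C4 at 2.20 Å (0.44).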